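Look at the two reactants, `CC(=O)[N:2]=[C:7]=O` and `[H]/N=[CH:9]\N`, and put yourself in the seat of somebody who has only these drawings and the product `[H]/N=[C:9](\N)[C:7](=O)[NH:2]C(C)=O`. The forecaster pictured the carbon-hydrogen bond of the second reactant adding across the nitrogen-carbon double bond of the first, all within one four-centred arrangement.

What do the drawings themselves say? C7-C9 forms. N2-H9 forms. C9-H9 breaks. N2-C7, drawn double in the reactant, drops to a single bond in the product. The four reacting atoms, C9, H9, N2 and C7, make up a ring of four at the transition state, and the product side is one molecule.

Now the reasoning toward the barrier. The forecaster reasoned that the acetyl group on N2 would sharpen the electrophilic character of C7, and it reasoned that the same group would leave N2 a poor base for taking up H9. The forecaster mistakenly argued that the two nitrogen atoms on C9 would push electron density onto that carbon (in fact the imine nitrogen withdraws it, and an amidine carbon is electron-poor), and it thought that they would also steady positive charge there once H9 begins to leave. Against this, the forecaster judged that breaking a bond from carbon to hydrogen inside a ring of four would be costly. It expected the gain from the new carbon-carbon bond to soften that cost without removing it.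

How would the transition state look? The forecaster expected the new carbon-carbon contact to be partly made and the bond from C9 to H9 to be clearly stretched. The forecaster thought that making and breaking would be partial to a like degree, so it guessed a central transition state.

Now you can turn to the calculation, geometry before energy. At the saddle point the calculation gives lengths of 1.99 Å for C7-C9 and 1.35 Å for N2-H9 and 1.37 Å for C9-H9 at the transition state. To ask how much of each bond is there, you need a convention: by bond order is meant the Wiberg bond order in the IAO basis, by charge the IAO charge, at B3LYP-D3(BJ)/def2-SVP on the data set's geometries. The calculation then gives C7-C9 with a bond order of 0.38 at the transition state, N2-H9 with a bond order of 0.35 and C9-H9 with a bond order of 0.37. The fourth member of the ring appears as N2-C7 with a bond order of 1.44. How far has each bond come? On the two forming bonds: C7-C9 stands at 42% of its change in bond order, and N2-H9 stands at 40% of its change in bond order. On the breaking bond: C9-H9 stands at 59% of its change in bond order. On all three: the three forming and breaking bonds have made 47% of their change in bond order on average. The calculation also gives a synchronicity of 0.87 at the transition state.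

Where does the charge sit in the ring? The calculation finds C7 with a charge of 0.49 e at the transition state and N2 with a charge of -0.40 e. Beside them stand H9 with a charge of 0.30 e and C9 with a charge of 0.05 e.

Then comes the question of height, and one convention must be fixed for it: unless something else is named, an energy here is an electronic energy at B3LYP-D3/TZVP in the gas phase, and a barrier is counted from the separate reactants, each as the data set optimised it on its own. The saddle point and the energies, at B3LYP-D3/TZVP, come from the RGD1 data set, which assigned the saddle point to this reaction with a trained classifier and reports no path followed from it at a DFT level; ours, on the data set's geometries, are the bond orders and charges, at B3LYP-D3(BJ)/def2-SVP. How high is the climb? The calculation gives a barrier in electronic energy at B3LYP-D3/TZVP in the gas phase (above the separate reactants, each as the data set optimised it on its own) that comes to 69.0 kcal/mol. For the two sides of the reaction it gives a reaction energy of -19.5 kcal/mol in electronic energy at B3LYP-D3/TZVP in the gas phase (between the molecules of the two sides, each as the data set optimised it on its own). For the way back it gives a reverse barrier in electronic energy at B3LYP-D3/TZVP in the gas phase (above the product as the data set optimised it on its own) that comes to 88.5 kcal/mol.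

That leaves you the four items to check, one at a time. On the new carbon-carbon contact: the blind forecast of 2.05 Å for C7-C9 at the transition state was 0.06 Å too long, which counts as a hit. On the bond to hydrogen that breaks: the forecast of 1.40 Å for C9-H9 was 0.03 Å too long, which counts as a hit. On the position of the saddle point: the blind forecast that the transition state would be central holds: the saddle point is central. On the height of the barrier: the blind forecast of 37.0 kcal/mol for the barrier in electronic energy at B3LYP-D3/TZVP in the gas phase (above the separate reactants, each as the data set optimised it on its own) was 32.0 kcal/mol too low.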